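`C=C=[C:7]1[CH:2]=[N:6][CH2:5]1`

Student: If a paper quotes a barrier for opening this ring, how far does that number depend on the level named beside it?

Tutor: Start with the ring of atoms in which the bonds change. At the saddle point the reacting atoms C7, C2, N6 and C5 form a ring of four atoms, and every bond that matters runs along it. The reactant is `C=C=[C:7]1[CH:2]=[N:6][CH2:5]1`. Read it slowly: C7 carries the chain of cumulated double bonds outside the ring, and inside the ring it is joined to C2 on one side and to C5 on the other. C2 is doubly bonded to N6, and N6 is singly bonded to the methylene carbon C5.

Now read the product, `C=C=[C:7]=[CH:2][N:6]=[CH2:5]`. It is an open chain. C5-C7 breaks, and that is the one bond that is lost. The other three bonds along the ring change their order. C2-C7 rises to a double bond. C2-N6 drops to a single bond. C5-N6 rises to a double bond. Nothing new is joined, so the atoms keep their neighbours apart from C5 and C7.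

That much the drawings tell you. What they leave open is the height of the climb. How high is the saddle point above the ring compound? Do ring and open chain differ in energy? And does the answer move when the energy is taken again at another level on the same optimised structures?

Before any number, the convention: what follows is electronic energy at B3LYP-D3(BJ)/def2-SVP in the gas phase wherever nothing else is named, with each barrier counted from the minimum at the reactant end of the path. For the opening, the calculation finds a barrier of 32.3 kcal/mol in electronic energy above the minimum at the reactant end of the path at B3LYP-D3(BJ)/def2-SVP in the gas phase. For ring against chain it returns a reaction energy of 0.0 kcal/mol in electronic energy between the minima at the two ends of the path at B3LYP-D3(BJ)/def2-SVP in the gas phase.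

Now go through the other levels one by one. Take the nearest name to begin with, the one that leaves the basis set as it was: going from B3LYP-D3(BJ)/def2-SVP to B3LYP/def2-SVP//B3LYP-D3(BJ)/def2-SVP, in electronic energy in the gas phase, moves the barrier, counted from the minimum at the reactant end of the path, by 0.1 kcal/mol, which counts as about the same. The energy between the two minima there is a reaction energy of -0.2 kcal/mol in electronic energy between the minima at the two ends of the path at B3LYP/def2-SVP//B3LYP-D3(BJ)/def2-SVP in the gas phase.

Next comes a level with another name in both of its parts: going from B3LYP-D3(BJ)/def2-SVP to M06-2X/def2-TZVP//B3LYP-D3(BJ)/def2-SVP, in electronic energy in the gas phase, raises the barrier, counted from the minimum at the reactant end of the path, by 4.2 kcal/mol. Ring and chain are then separated by a reaction energy of 3.2 kcal/mol in electronic energy between the minima at the two ends of the path at M06-2X/def2-TZVP//B3LYP-D3(BJ)/def2-SVP in the gas phase.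

One level remains, and it shares its basis set with the one just named: going from B3LYP-D3(BJ)/def2-SVP to ωB97M-V/def2-TZVP//B3LYP-D3(BJ)/def2-SVP, in electronic energy in the gas phase, raises the barrier, counted from the minimum at the reactant end of the path, by 5.4 kcal/mol. The end points of the path give a reaction energy of 6.1 kcal/mol in electronic energy between the minima at the two ends of the path at ωB97M-V/def2-TZVP//B3LYP-D3(BJ)/def2-SVP in the gas phase.

So when you quote a barrier for this ring opening, quote the level with it. Set side by side, on the geometries optimised at B3LYP-D3(BJ)/def2-SVP, the saddle point's and those of the minima on both sides, the barrier in electronic energy above the minimum at the reactant end of the path in the gas phase comes to 32.3 kcal/mol at B3LYP-D3(BJ)/def2-SVP, 32.4 kcal/mol at B3LYP/def2-SVP, 36.5 kcal/mol at M06-2X/def2-TZVP and 37.8 kcal/mol at ωB97M-V/def2-TZVP.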